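`N[CH:2]1CC(C=O)[NH:8][CH2:3]1`

Two bonds have to break and one has to form: C2-C3 breaks, C3-H3 breaks, and C2-H3 forms. The reactant `N[CH:2]1CC(C=O)[NH:8][CH2:3]1` is a five-membered ring of four carbon atoms and one nitrogen atom; within it C3 stands between C2, which carries the amino group, and N8, whose other neighbour carries the aldehyde group. Cutting C2-C3 opens this ring. The hydrogen H3 passes from C3 to C2 in the same step, so C2 ends as a methylene carbon bearing the amino group at the end of an open chain. C3 keeps one hydrogen and its link to N8, and C3-N8 rises to a double bond in the drawn product `[H]/[C-:3]=[NH+:8]/C(C=O)C[CH2:2]N`, where C3 is written with a negative and N8 with a positive formal charge. At the saddle point C2, C3 and H3 form a three-membered ring, and the changing bond C3-N8 lies outside it.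

The saddle point and the minima on both sides of it were optimised at B3LYP-D3(BJ)/def2-SVP; the other levels are single points on those structures. How high is the climb for this hydrogen shift with ring opening, and how far does the number depend on the level at which it is evaluated? As a convention, what follows is electronic energy at B3LYP-D3(BJ)/def2-SVP in the gas phase wherever nothing else is named, with each barrier counted from the minimum at the reactant end of the path.

The shifts are taken in turn, starting from the level of the geometries. For this saddle point, going from B3LYP-D3(BJ)/def2-SVP to M06-2X/def2-TZVP//B3LYP-D3(BJ)/def2-SVP, in electronic energy in the gas phase, raises the barrier, counted from the minimum at the reactant end of the path, by 8.7 kcal/mol. For the remaining level, going from B3LYP-D3(BJ)/def2-SVP to ωB97M-V/def2-TZVP//B3LYP-D3(BJ)/def2-SVP, in electronic energy in the gas phase, raises the barrier, counted from the minimum at the reactant end of the path, by 10.6 kcal/mol.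

The barriers themselves stand in the same order of levels: with the saddle point and the minima on both sides kept as optimised at B3LYP-D3(BJ)/def2-SVP, the barrier in electronic energy above the minimum at the reactant end of the path in the gas phase comes to 65.8 kcal/mol at B3LYP-D3(BJ)/def2-SVP, 74.5 kcal/mol at M06-2X/def2-TZVP and 76.4 kcal/mol at ωB97M-V/def2-TZVP.

What does the open-chain product cost relative to the ring? The geometry's own level yields a 49.2 kcal/mol reaction energy in electronic energy between the minima at the two ends of the path at B3LYP-D3(BJ)/def2-SVP in the gas phase. The first single-point level has a 50.4 kcal/mol reaction energy in electronic energy between the minima at the two ends of the path at M06-2X/def2-TZVP//B3LYP-D3(BJ)/def2-SVP in the gas phase. The calculation at the remaining level returns a 50.5 kcal/mol reaction energy in electronic energy between the minima at the two ends of the path at ωB97M-V/def2-TZVP//B3LYP-D3(BJ)/def2-SVP in the gas phase.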